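I start from the structures as drawn: `C[CH:3]([O:1][CH:2]=[CH2:8])[NH2:7]>>[CH2:2]1[O:1][CH2:8]1.[H]/[N:7]=[CH:3]\C`. C3 carries a methyl group, an amino group through N7, and O1. O1 links C3 to the vinyl group, whose carbons are C2 and C8. H7 sits on N7.

Now I read off the bonds. The H7-N7 bond breaks and the C2-H7 bond forms. The O1-C3 bond breaks and the C8-O1 bond forms. O1, C2 and C8 are then joined in a three-membered ring. C8-C2 drops to a single bond. C3-N7 rises to a double bond. C3 keeps its methyl group and stays with N7 in the second product. At the saddle point the reacting atoms form a ring of six atoms.

That settles the bonds. What stays open are the energies. How high is this saddle point? How far does that number differ from level to level? What is the reaction energy at each level?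

I fix the ground now. The saddle point and the minima on both sides were optimised at B3LYP-D3(BJ)/def2-SVP, and every other level is a single point on those geometries. The level is B3LYP-D3(BJ)/def2-SVP in the gas phase and the energies are given in electronic energy, unless something else is named; a barrier is counted from the minimum at the reactant end of the path.

I take the geometry's own level first. The saddle point carries a 90.5 kcal/mol barrier in electronic energy above the minimum at the reactant end of the path at B3LYP-D3(BJ)/def2-SVP in the gas phase. Next I change one thing, the dispersion term, and keep the basis set. That single point gives a 91.1 kcal/mol barrier in electronic energy above the minimum at the reactant end of the path at B3LYP/def2-SVP//B3LYP-D3(BJ)/def2-SVP in the gas phase. Then I change to another functional with another basis set. That single point gives a 98.1 kcal/mol barrier in electronic energy above the minimum at the reactant end of the path at ωB97M-V/def2-TZVP//B3LYP-D3(BJ)/def2-SVP in the gas phase.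

Now the other end of the path, in the same order of levels. I start with the geometry's own level and note a 31.3 kcal/mol reaction energy in electronic energy between the minima at the two ends of the path at B3LYP-D3(BJ)/def2-SVP in the gas phase. Next comes a 30.5 kcal/mol reaction energy in electronic energy between the minima at the two ends of the path at B3LYP/def2-SVP//B3LYP-D3(BJ)/def2-SVP in the gas phase. The third entry is a 29.6 kcal/mol reaction energy in electronic energy between the minima at the two ends of the path at ωB97M-V/def2-TZVP//B3LYP-D3(BJ)/def2-SVP in the gas phase.

Now I set the barriers against the geometry's own level, again in the same order. What does the dispersion term do to this barrier? At B3LYP-D3(BJ)/def2-SVP, in electronic energy, the D3(BJ) dispersion term moves the barrier, counted from the minimum at the reactant end of the path, by 0.6 kcal/mol, which counts as about the same. And what does the change to the last level do? In electronic energy in the gas phase, the change from B3LYP-D3(BJ)/def2-SVP to ωB97M-V/def2-TZVP//B3LYP-D3(BJ)/def2-SVP raises the barrier, counted from the minimum at the reactant end of the path, by 7.5 kcal/mol.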